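In `FC(F)[C:1]#[N+:7][N-:8][CH:5]=[CH2:9]>>FC(F)[C:1]1=[N:7][N:8]=[CH:5][CH2:9]1`, the one bond that has to be made is C1-C9. As drawn, from left to right, this step is a 1,5-electrocyclisation of an N-vinyl nitrile imine. No bond has to be broken outright, yet the drawn bonding changes along the whole chain. C5-C9 drops to a single bond, N8-C5 rises to a double bond, and C1-N7 goes from the triple bond of the reactant to the double bond of the product. The product `FC(F)C1=NN=CC1` is a five-membered ring.

The groups on the reacting atoms are few. C1 carries the difluoromethyl group, C5 carries one hydrogen, and C9 is a methylene end. The formal positive charge stands on N7 and the formal negative charge on N8. Several questions are open from the drawing alone. How far apart are the two ends of the new bond at the transition state? How far has each bond of the chain moved there? Does the charge at either end of the new bond change on the way to the saddle point? And how high is the climb, and where does the step end?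

The optimised geometry of the saddle point has a C1-C9 distance of 2.40 Å at the transition state, set against a C1-C9 distance of 1.50 Å at the product end of the path. For the bonding at this point, the bond orders are of Wiberg's kind, in the IAO basis and the charges are IAO charges. The new bond shows a bond order of 0.32 for C1-C9 at the transition state, and C1-C9 stands at 25% of its change in bond order. Along the chain, the structure has a bond order of 1.33 for N8-C5 and a bond order of 1.58 for C5-C9. For the two bonds to N7, it has a bond order of 2.00 for C1-N7 and a bond order of 1.39 for N8-N7.

The charges come next. The carbon that bears the difluoromethyl group appears as C1 with a charge of -0.08 e at the reactant end of the path and C1 with a charge of 0.00 e at the transition state. The methylene end appears as C9 with a charge of -0.33 e at the reactant end of the path and C9 with a charge of -0.33 e at the transition state.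

As for the place of the saddle point on the path, the transition state is early, and the path has a single stage.

The height of the climb is the next question. Energies are given in enthalpy at B3LYP-D3(BJ)/def2-SVP in the gas phase, unless something else is named, and a barrier is counted from the reactant at its lowest located minimum. With the saddle point and the minima on both sides kept as optimised at B3LYP-D3(BJ)/def2-SVP, the barrier in enthalpy above the reactant at its lowest located minimum in the gas phase comes to 15.1 kcal/mol at B3LYP-D3(BJ)/def2-SVP, 13.5 kcal/mol at ωB97X-D/6-311+G(d,p), 14.9 kcal/mol at ωB97X-D/def2-SVP and 14.5 kcal/mol at ωB97X-D/def2-TZVP. What does a continuum medium do to this barrier? For the first of two media, going from the gas phase to the SMD (solvation model based on density) continuum model of acetonitrile at B3LYP-D3(BJ)/def2-SVP, in electronic energy, moves the barrier, counted from the reactant at its lowest located minimum, by 0.8 kcal/mol, which counts as about the same. For the second, going from the gas phase to the SMD (solvation model based on density) continuum model of toluene at B3LYP-D3(BJ)/def2-SVP, in electronic energy, moves the barrier, counted from the reactant at its lowest located minimum, by 0.0 kcal/mol, which counts as about the same.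

The calculation places the end of the step at a -41.3 kcal/mol reaction energy in enthalpy between the separate, relaxed molecules of the two sides at B3LYP-D3(BJ)/def2-SVP in the gas phase. B3LYP-D3(BJ)/def2-SVP puts this step's reaction energy too high: on the same geometries ωB97M-V/def2-TZVP gives -53.4 kcal/mol in enthalpy.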